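`C[N+:5]([C-:7](C1CC1)[CH:9]=[CH2:3])=[CH2:4]>>C[N:5]1[C:7](C2CC2)=[CH:9][CH2:3][CH2:4]1`

`C[Si](C)(C)[C-:7]([CH:9]=[CH2:3])[N+:5](C)=[CH2:4]>>C[Si](C)(C)[C:7]1=[CH:9][CH2:3][CH2:4][N:5]1C`

The pair shown is made of two reactions of a single class: each time, from left to right as drawn, a 1,5-electrocyclisation of a C-vinyl azomethine ylide.

A single group separates the two structures: the cyclopropyl member carries a cyclopropyl group on C7 where the trimethylsilyl member carries a trimethylsilyl group. On the left-hand side of each reaction stands an open chain with two formal charges, a negative one on C7 and a positive one on N5. N5 is doubly bonded to the methylene carbon C4, and C7 bears a vinyl group, C9 double-bonded to C3. On the right-hand side stands a neutral five-membered ring of N5, C7, C9, C3 and C4. In both reactions the right-hand side has one bond that the left-hand side lacks: C4-C3 forms and closes the ring. No atom pair bonded on the left-hand side is unbonded on the right-hand side. N5-C4 drops to a single bond, C9-C3 drops to a single bond, and C7-C9 rises to a double bond within the ring. The changed group is attached directly to C7 on each side, an atom whose bonds change: on the left-hand side at the carbon with the negative charge, on the right-hand side at the ring carbon of the new double bond, next to N5. From C7, the path to C3 runs through C9 and the path to C4 through N5.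

Either member's reaction energy is a difference between the reactant and the product, each at its lowest located minimum: right-hand side less left-hand side; only the kind of energy changes; level and medium stay B3LYP-D3(BJ)/def2-SVP and the gas phase; a difference of 1.0 kcal/mol or less is too close to call; above that, the lower reaction energy is the more negative or less positive one; reactants and products keep the structures optimised at B3LYP-D3(BJ)/def2-SVP, where their harmonic frequencies are computed as well; free energy is meant at 298.15 K, with each molecule as an ideal gas at 1 atm.

The reaction energies in electronic energy are -38.6 kcal/mol (the cyclopropyl member) and -41.0 kcal/mol (the trimethylsilyl member); the trimethylsilyl member's reaction energy is the lower of the two, by 2.4 kcal/mol.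

The cyclopropyl member has a reaction energy of -36.4 kcal/mol in free energy, the trimethylsilyl member one of -39.1 kcal/mol: a difference of 2.7 kcal/mol, and the trimethylsilyl member lies lower.

Subtracting the cyclopropyl member's reaction energy from the trimethylsilyl member's gives the energy of a formal exchange: the trimethylsilyl member's reaction forwards, the cyclopropyl member's backwards.

The cyclopropyl member's reaction energy shifts by +2.2 kcal/mol between electronic energy and free energy; the trimethylsilyl member's shifts by +1.9 kcal/mol; the difference reads -2.4 kcal/mol in electronic energy and -2.7 kcal/mol in free energy and so changes by 0.3 kcal/mol.

The count for this class covers 154 pairs built from 112 reactions: a reaction energy shifts by 2.7 kcal/mol in the median, a difference by 0.3 kcal/mol (sizes only); eight in ten differences change by 0.8 kcal/mol at most; for the 132 pairs that can be ranked in electronic energy, the ranking in free energy is the same in 125, reversed in none and too close to call in 7; the pairs counted for the class include this pair.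

If a further pair from the class is to be judged, take the difference as it stands in electronic energy and use that value in free energy: eight pairs out of ten stay within 0.8 kcal/mol; in 125 of the 132 ranked pairs the lower member stays the same; for a single reaction energy the median shift is 2.7 kcal/mol: at least twice a difference's 0.3 kcal/mol; whether the harmonic treatment is right in itself, these counts do not say.

In this pair the difference changes by 0.3 kcal/mol, within the rule's 0.8 kcal/mol; the trimethylsilyl member stays the lower member, in electronic energy and in free energy.

How often such an estimate holds was counted on some computed cases of the class; for further cases it may hold less often.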